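The ring of atoms in which the bonds change has six members at the transition state of `C1CC12[CH:2]=[CH:3][CH:4]=[CH:6]2.C[C:1](C1CC1)=[S:8]>>C[C@@:1]1(C2CC2)[C@@H:2]2C3(CC3)[C@@H:6]([CH:4]=[CH:3]2)[S:8]1`, and the calculation describes that transition state as exo. Going round the ring, the atoms are C1, C2, C3, C4, C6 and S8. C1 is the thiocarbonyl carbon, which carries a methyl group and a cyclopropyl group, and S8 is its sulfur. C2 and C6 are the two ring carbons joined to the spiro carbon of the five-membered ring, and that spiro carbon keeps its three-membered ring throughout.

The step drawn here, read from left to right, is a hetero-Diels-Alder reaction of a diene with a thiocarbonyl compound.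

Reading the two sides of the arrow, C2-C1 forms and C6-S8 forms. C1-S8 drops to a single bond, C2-C3 drops to a single bond, C4-C6 drops to a single bond, and C3-C4 rises to a double bond.

How high is the saddle point that carries these changes? And when one figure is wanted for that single structure, which of several correct figures is meant, and how far apart do they stand?

What follows is electronic energy at ωB97M-V/def2-TZVP on geometries from B3LYP-D3(BJ)/def2-SVP in the gas phase, with each barrier counted from the separated molecules, wherever nothing else is named. On that footing the step has a 13.0 kcal/mol barrier at ωB97M-V/def2-TZVP//B3LYP-D3(BJ)/def2-SVP in the gas phase, in electronic energy, above the separated molecules.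

Where does the saddle point stand once zero-point energy enters? The step then shows a 14.3 kcal/mol barrier at ωB97M-V/def2-TZVP//B3LYP-D3(BJ)/def2-SVP in the gas phase, in electronic energy with zero-point energy, above the separated molecules.

And with enthalpy as the measure? Here the step has a 13.6 kcal/mol barrier at ωB97M-V/def2-TZVP//B3LYP-D3(BJ)/def2-SVP in the gas phase, in enthalpy, above the separated molecules. The level that supplied the geometries carries the same comparison, and at B3LYP-D3(BJ)/def2-SVP in the gas phase, enthalpy in place of electronic energy moves the barrier, counted from the separated molecules, by 0.6 kcal/mol: the two values count as about the same.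

What of free energy? The calculation arrives at a 28.0 kcal/mol barrier at ωB97M-V/def2-TZVP//B3LYP-D3(BJ)/def2-SVP in the gas phase, in free energy (harmonic, 1 atm), above the separated molecules. On the geometry level, the corresponding comparison is this shift: at B3LYP-D3(BJ)/def2-SVP in the gas phase, free energy (harmonic, 1 atm) in place of electronic energy raises the barrier, counted from the separated molecules, by 15.0 kcal/mol.

How much hangs on the treatment of the low modes? The step comes out with a 28.2 kcal/mol barrier at ωB97M-V/def2-TZVP//B3LYP-D3(BJ)/def2-SVP in the gas phase, in free energy (low modes after Grimme, 1 atm), above the separated molecules.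

One choice is still open, the standard state. For dissolved molecules, the standard state of a free energy is a fixed reference concentration of each species, where a gas-phase figure starts from a fixed pressure.

Under that convention, the harmonic treatment yields a 26.1 kcal/mol barrier at ωB97M-V/def2-TZVP//B3LYP-D3(BJ)/def2-SVP in the gas phase, in free energy (harmonic, 1 M), above the separated molecules. The low-mode treatment yields a 26.3 kcal/mol barrier at ωB97M-V/def2-TZVP//B3LYP-D3(BJ)/def2-SVP in the gas phase, in free energy (low modes after Grimme, 1 M), above the separated molecules.

What remains is where the path leads, the bridged product `C[C@:1]1(C2CC2)[S:8][C@@H:6]2[CH:4]=[CH:3][C@H:2]1C21CC1`, in which C1 and S8 now span C2 and C6.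

The step has a reaction energy of -15.3 kcal/mol at ωB97M-V/def2-TZVP//B3LYP-D3(BJ)/def2-SVP in the gas phase, in electronic energy, between the minima at the two ends of the path.

It also has a reaction energy of -10.2 kcal/mol at B3LYP-D3(BJ)/def2-SVP in the gas phase, in electronic energy, between the minima at the two ends of the path.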